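`C=[CH:6][CH2:4][O:2][N:3](C)[NH2:1]`

Let us take this fragmentation slowly, and begin with the bonds. C6-H1 is the one new bond. N1-H1 breaks, N3-O2 breaks, and C4-C6 breaks. The labelled reactant is `C=[CH:6][CH2:4][O:2][N:3](C)[NH2:1]`. Find the atoms in it: O2 links the methylene carbon C4 to N3, N3 carries a methyl group and the amino nitrogen N1, and H1 is a hydrogen on N1. C6 is the vinyl carbon next to C4.

What comes out? Three molecules: `[CH2:4]=[O:2]` from C4 and O2, `[H]/[N:1]=[N:3]/C` from N1 and N3, and `C=[CH2:6]`, in which C6 now holds the former H1. In the drawn structures N3-N1 rises to a double bond, and C4-O2 rises to a double bond as well. Now trace the reacting atoms round: H1, N1, N3, O2, C4, C6, and then H1 again. At the transition state they form a ring of six atoms.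

So you have four bonds that are made or broken in a single step, and the drawing tells you nothing about timing. Here are the questions to carry along. Where on the path does the transition state lie? How high is it? Does the hydrogen move along with the nitrogen-oxygen bond, or does one of them go ahead of the other?

Two conventions are needed so that the numbers mean something to you. On energies, barriers are counted from the minimum at the reactant end of the path; unless something else is named they are given in electronic energy, in the gas phase, at B3LYP-D3(BJ)/def2-SVP. On bonding, bond orders are Wiberg bond orders in the IAO basis and charges are IAO charges.

Start at the reactant end of the path. Look at how close H1 stands to C6, and look at each of the three bonds that have to go. 1% into the stretch of the path in which the bonds change, the electronic energy at B3LYP-D3(BJ)/def2-SVP in the gas phase stands at 7.2 kcal/mol above the minimum at the reactant end of the path; C6-H1 is 2.17 Å long (bond order 0.02), N1-H1 is 1.03 Å long (0.87), N3-O2 is 1.66 Å long (0.76), C4-C6 is 1.53 Å long (1.00).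

What do you look at next? Move on to the top of the path and read the same four bonds again, one by one, each against its own value from a moment ago. Keep an eye on H1 in particular, which sits between its old partner N1 and its new partner C6. And where is the top? In the calculation the transition state lies at 54% of the stretch of the path in which the bonds change. There, 54% into the stretch of the path in which the bonds change, the electronic energy at B3LYP-D3(BJ)/def2-SVP in the gas phase stands at 48.9 kcal/mol above the minimum at the reactant end of the path; C6-H1 is 1.42 Å long (bond order 0.35), N1-H1 is 1.22 Å long (0.53), N3-O2 is 2.17 Å long (0.22), C4-C6 is 1.97 Å long (0.50).

How high is the climb, then? The path itself has a barrier in electronic energy above the minimum at the reactant end of the path at B3LYP-D3(BJ)/def2-SVP in the gas phase that comes to 48.9 kcal/mol. A second energy evaluation on the same geometries yields a barrier in electronic energy above the minimum at the reactant end of the path at ωB97M-V/def2-TZVP//B3LYP-D3(BJ)/def2-SVP in the gas phase that comes to 58.7 kcal/mol.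

That leaves the question of timing. You have four bonds in one ring, and you want to know what the computed bond orders say about the sequence. Take the new bond to hydrogen and the bond between nitrogen and oxygen as your pair. For these two the calculation settles the matter: along the path C6-H1 lags behind N3-O2.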